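`[CH:7]#[N+:4][NH-:5].CNC(=O)[CH:8]=[CH2:1]`

The ring of reacting atoms at the saddle point has five members, C7, N4, N5, C8 and C1; three of them come from one molecule and two from the other: `[CH:7]#[N+:4][NH-:5].CNC(=O)[CH:8]=[CH2:1]>>CNC(=O)[C@@H:8]1[NH:5][N:4]=[CH:7][CH2:1]1`. As drawn, from left to right, this step is a 1,3-dipolar cycloaddition of a nitrile imine to an alkene.

The three-atom partner is the nitrile imine `[CH:7]#[N+:4][NH-:5]`. C7 carries one hydrogen and a triple bond to N4. N4 carries the formal positive charge and has a single bond to N5. N5 carries the formal negative charge and one hydrogen. The two ends of this chain, C7 and N5, bear hydrogen and nothing else beyond the chain.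

The alkene `[CH2:1]=[CH:8]C(=O)NC` is a small amide. C1 is a methylene end with two hydrogens. C8 carries one hydrogen and the carbonyl carbon of the amide group, and the amide nitrogen bears one hydrogen and a methyl group.

Two bonds form, and each joins the two molecules. C7-C1 forms between the hydrogen-bearing carbon of the nitrile imine and the methylene end of the alkene. N5-C8 forms between the negatively charged nitrogen and the carbon that bears the amide group. C7-N4 drops to a double bond. C1-C8 drops to a single bond. The amide group takes no part as drawn: none of its own bonds change.

The product, `CNC(=O)[C@H:8]1[CH2:1][CH:7]=[N:4][NH:5]1`, is a neutral ring of five atoms. In it N5 keeps its hydrogen, and C8 is a stereocentre bearing the amide group, drawn as one configuration.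

Both barriers count from the separated molecules, at B3LYP-D3(BJ)/def2-SVP, with geometries and harmonic frequencies of that level, as ideal gases at 298.15 K and 1 atm each; in this class two molecules meet at the saddle point. Added here are the changes in zero-point energy and thermal enthalpy and the entropy term, which is minus the temperature times the change in entropy. In electronic energy 2.9 kcal/mol, in free energy 15.7 kcal/mol: this reaction's correction comes to +12.8 kcal/mol. By itself the entropy term is +12.1 kcal/mol: two molecules that moved freely are one unit at the saddle point, and that motion is now vibration. Four in five of 176 counted reactions of the class show a correction from +12.5 kcal/mol to +14.3 kcal/mol, median +13.2 kcal/mol; here it lies inside that range. Adding 13.2 kcal/mol to the electronic barrier of each of these reactions gave the one in free energy to within 1.1 kcal/mol in at least four cases in five: the margin to keep. Here: 2.9 kcal/mol plus 13.2 kcal/mol makes 16.1 kcal/mol, against 15.7 kcal/mol computed: 0.4 kcal/mol apart, inside the margin.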